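As drawn in `C/[N:6]=[C:7](/C)[CH:4](O)[C:5](C)=O>>C[N:6]([C:5](C)=O)/[C:7](C)=[CH:4]\O`, the nitrogen N6 carries a methyl group, its neighbour C7 carries another, C4 carries a hydroxyl group and one hydrogen, and C5 is the carbonyl carbon of an acetyl group. A class means here the same pattern of bonds that form, break or change their order, between the same elements; its members are steps of two public data sets, computed anew. The reactant holds no ring, and its reacting atoms lie in an open chain, read from the nitrogen end as N6, C7, C4 and C5. N6 and C7 share the double bond of an imine unit. C7 is singly bonded to C4, and C4 is singly bonded to C5. The acetyl group and the hydroxyl group share the carbon C4. The carbonyl oxygen and the methyl group of the acetyl unit stand on C5, and neither of them is a reacting atom. In the drawing of the reactant, N6 and C5 are separated by C7 and C4.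

Four bonds differ between the two sides. N6-C5 forms. C5-C4 breaks. C7-C4 rises to a double bond, and N6-C7 drops to a single bond. The product is an enol and an amide in one molecule: N6 now bears the acetyl group beside its methyl group and C7, and the new double bond joins C7, with its methyl group, to C4, with its hydroxyl group and hydrogen. Between the two sides, every hydrogen stays on the atom that bears it. At the saddle point, the reacting atoms N6, C7, C4 and C5 form a ring of four atoms.

Gas phase, electronic energies, barriers from the minimum at the reactant end of the path; the geometries come from B3LYP-D3(BJ)/def2-SVP. Between B3LYP/def2-SVP and B3LYP-D3(BJ)/def2-SVP this step's barrier moves by -1.2 kcal/mol: from 59.2 kcal/mol to 58.0 kcal/mol. Of its class 282 steps are computed alike: for them that move has a median of -0.1 kcal/mol, and eight of ten lie between -0.8 kcal/mol and +0.5 kcal/mol: this step lies under the lower end of that span. The class's median move, -0.1 kcal/mol, is small: what counts on a next step of this class computed alike is the allowance: the barrier at B3LYP/def2-SVP with the median added came within 0.7 kcal/mol of the barrier at B3LYP-D3(BJ)/def2-SVP in eight of ten or more of these steps. On this step itself 59.2 kcal/mol with the median added gives 59.1 kcal/mol, 1.1 kcal/mol from the 58.0 kcal/mol at B3LYP-D3(BJ)/def2-SVP: outside that allowance; taken as it is, the barrier at B3LYP/def2-SVP misses that at B3LYP-D3(BJ)/def2-SVP by 1.2 kcal/mol; this step is one of the 282 steps counted.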